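`CC[C:4]1=[CH:7][CH:6]=[CH:5]C1.C[CH:2]=[O:1]`

An ethyl group stands on C4 of the five-membered carbocycle and a methyl group stands on the carbonyl carbon C2 of its partner, in the step `CC[C:4]1=[CH:7][CH:6]=[CH:5]C1.C[CH:2]=[O:1]>>CC[C@:4]12C[C@H:5]([CH:6]=[CH:7]1)[C@@H:2](C)[O:1]2`. The step drawn here, read from left to right, is a hetero-Diels-Alder reaction of a diene with a heterodienophile. The left side holds two molecules. One is an ethyl-substituted cyclopentadiene, with double bonds C7-C4 and C5-C6 joined through the single bond C6-C7. A methylene carbon closes its ring by bonding to both C4 and C5. C4 bears no hydrogen, whereas C5, C6 and C7 each bear one. The other molecule is acetaldehyde, in which C2 bears one hydrogen and is double-bonded to O1. The right side holds one molecule, a bridged bicyclic ether with C4 and C5 as its bridgeheads. Three bridges link them: the methylene carbon, the pair C6 and C7, and the pair C2 and O1. Two bonds form, the new bonds C5-C2 and C4-O1. C7-C4 drops to a single bond, and C5-C6 drops to a single bond. C6-C7 rises to a double bond. C2-O1 drops to a single bond, and O1 links C2 to C4 as the ether oxygen. In the product, C4 bears the ethyl group and C2 bears the methyl group and one hydrogen. The energies are electronic, in the gas phase; reaction energies are differences between the separate, relaxed molecules of the two sides; the geometries come from B3LYP-D3(BJ)/def2-SVP and stay the same at both levels. At B3LYP-D3(BJ)/def2-SVP this step's reaction energy is -10.4 kcal/mol; at B3LYP-D3(BJ)/def2-TZVP it is -4.0 kcal/mol: a shift of +6.4 kcal/mol. Over 648 counted steps of this class, the shift has its median at +6.6 kcal/mol; +4.2 kcal/mol to +7.8 kcal/mol holds eight of ten; this step, one of those counted, lies inside that span. Given a further step of the class, the reaction energy at B3LYP-D3(BJ)/def2-TZVP is estimated as the one at B3LYP-D3(BJ)/def2-SVP plus 6.6 kcal/mol, give or take 2.4 kcal/mol, that span's farthest reach from its median; it is the shift's spread that the margin measures: how near either level comes to the true value is another matter. Applied to this step, the rule turns -10.4 kcal/mol into -3.8 kcal/mol (plus 6.6 kcal/mol); the calculation at B3LYP-D3(BJ)/def2-TZVP has -4.0 kcal/mol, a gap of 0.2 kcal/mol, inside the margin. With the geometries unchanged, a better level, ωB97M-V/def2-TZVP, gives this step a reaction energy of -13.1 kcal/mol.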